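In `CC[S@@:1](=O)[O:2][CH2:5][C:7]#[C:8]c1cccc(C(F)(F)F)c1>>CC[S:1](=O)(=[O:2])[C:8](c1cccc(C(F)(F)F)c1)=[C:7]=[CH2:5]`, C8-S1 has to be made and C5-O2 has to be broken. The step drawn here, read from left to right, is a [2,3] rearrangement of a propargyl sulfinate to an allenyl sulfone. The reactant carries three groups on S1: an ethyl group, a doubly bonded oxygen and O2, the singly bonded oxygen that links sulfur to the carbon chain. S1 is a stereocentre, with the configuration drawn in the structure. O2 is joined to C5, a methylene carbon, and C5 is joined to C7, one end of the triple bond C8-C7. The other end of that triple bond, C8, carries a phenyl ring, and this ring bears a trifluoromethyl group meta to C8. In the reactant, C8 has no bond to sulfur: three atoms, O2, C5 and C7, lie between S1 and C8 along the chain. The reacting atoms S1, O2, C5, C7 and C8 form a ring of five atoms at the saddle point. In the product, S1 is bonded to C8, and O2-S1 rises to a double bond, which gives sulfur two doubly bonded oxygens, an ethyl group and C8. C7-C5 rises to a double bond, and C8-C7, triple in the reactant, is a double bond: C8, C7 and C5 make up an allene with C7 as its central atom. C5 is now a terminal methylene, and C8 bears sulfur and the aryl ring. Gas phase, electronic energies, barriers from the reactant at its lowest located minimum; the geometries come from B3LYP-D3(BJ)/def2-SVP. Between M06-2X/def2-TZVP and ωB97M-V/def2-TZVP this step's barrier moves by -4.1 kcal/mol: from 31.1 kcal/mol to 27.0 kcal/mol. In its class 85 steps are computed alike, median move -2.7 kcal/mol; eight of ten moves range from -3.8 kcal/mol to -1.9 kcal/mol: this step lies under the lower end of that span. On a next step computed alike the M06-2X/def2-TZVP barrier and the class's median together estimate the barrier that ωB97M-V/def2-TZVP would give, allowance 1.1 kcal/mol: the sum lay that near in eight of ten or more of the steps counted. By themselves this step's two barriers differ by 4.1 kcal/mol; after the median is added the sum, 28.4 kcal/mol, stands 1.4 kcal/mol away, outside the allowance. This step is not among the 85 steps counted.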